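A: The problem as set: `N[C:9](=O)[C@@H:3](N)[C:2](O)=[O:1]>>N[C:9](=O)[O:1]/[C:2](O)=[CH:3]/N`. How high is the barrier, and which of the two bonds, C3-C9 or C9-O1, is further along at the transition state? On the convention: what follows is electronic energy at B3LYP-D3/TZVP in the gas phase wherever nothing else is named, with each barrier counted from the reactant as the data set optimised it on its own. The energies are the RGD1 data set's own, at B3LYP-D3/TZVP; the set assigned the saddle point to this reaction with a trained classifier and reports no path followed from it at a DFT level; bond orders and charges are ours, at B3LYP-D3(BJ)/def2-SVP on the data set's geometries.

B: Read the structures for me.

A: In the reactant `N[C:9](=O)[C@@H:3](N)[C:2](=[O:1])O` the amide carbon C9 is bonded to C3, which also bears an amino group and the acid carbon C2. In the product `N/[CH:3]=[C:2](\O)[O:1][C:9](N)=O` C9 is bonded to O1. C3-C9 breaks and C9-O1 forms. C3-C2 rises to a double bond, and C2-O1 drops to a single bond.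

B: And the shape of the saddle point?

A: C3, C2, O1 and C9 make a ring of four atoms, and nothing outside the molecule takes part.

B: What would one say of the barrier from the drawing alone?

A: The forecaster reasoned that a four-centred shift should be intrinsically costly. It thought that the amide nitrogen would stabilise a partly positive C9. It reasoned that negative character growing at C3 would spread toward C2. It judged that the carbonyl oxygen would be a weak nucleophile. A high barrier was expected, softened by those substituents.

B: And the calculation?

A: The calculation gives a barrier of 69.2 kcal/mol in electronic energy at B3LYP-D3/TZVP in the gas phase (above the reactant as the data set optimised it on its own). On the height: the blind forecast of 44.0 kcal/mol for the barrier in electronic energy at B3LYP-D3/TZVP in the gas phase (above the reactant as the data set optimised it on its own) came out 25.2 kcal/mol too low.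

B: What of the two sides?

A: The calculation gives a reaction energy of 21.2 kcal/mol in electronic energy at B3LYP-D3/TZVP in the gas phase (between the molecules of the two sides, each as the data set optimised it on its own). For the way back it gives a reverse barrier of 48.0 kcal/mol in electronic energy at B3LYP-D3/TZVP in the gas phase (above the product as the data set optimised it on its own).

B: Now the geometry. How long should the two partial bonds be?

A: The forecaster reasoned that the four-membered ring would force both bonds to be stretched beyond normal single bonds. It expected the carbon-carbon bond to be the longer one, since it thought carbon the bigger atom and that bond further broken.

B: What does the saddle point show?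

A: The calculation places lengths of 1.80 Å for C9-O1 and 2.19 Å for C3-C9 at the transition state. On the forming bond: the forecast of 1.90 Å for C9-O1 came out 0.10 Å too long, which counts as a hit. On the breaking bond: the forecast of 2.15 Å for C3-C9 came out 0.04 Å too short, which counts as a hit.

B: Lengths of different kinds of bond are awkward to set side by side. Are there bond orders?

A: Yes, with this meaning: the bond orders are of Wiberg's kind, in the IAO basis and the charges are IAO charges, at B3LYP-D3(BJ)/def2-SVP on the data set's geometries. The calculation gives C9-O1 with a bond order of 0.43 at the transition state and C3-C9 with a bond order of 0.27.

B: How far has each come?

A: As shares of the change: C9-O1 has made 43% of its change in bond order, and C3-C9 has made 70% of its change in bond order. The comparison is plain: at the transition state, C9-O1 is less advanced than C3-C9.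

B: And the two bonds that stay in the ring?

A: The calculation gives C3-C2 with a bond order of 1.31 at the transition state and C2-O1 with a bond order of 1.23.

B: Does charge separate across the ring?

A: The calculation gives C9 with a charge of 0.52 e, C3 with a charge of -0.18 e and O1 with a charge of -0.50 e.

B: Where does the saddle point stand overall?

A: On average, the two forming and breaking bonds have made 56% of their change in bond order on average, and this is a central transition state. The calculation also gives a synchronicity of 0.76 at the transition state.

The answer: a barrier of 69.2 kcal/mol in electronic energy at B3LYP-D3/TZVP in the gas phase (above the reactant as the data set optimised it on its own); C3-C9 further along than C9-O1 at the transition state.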